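`C[Si:9](C)(C)[C:8](c1ccc(C#N)cc1)=[O:1]`

Three groups share one carbon here: C8 carries the trimethylsilyl group through Si9, the carbonyl oxygen O1, and a benzene ring. That ring has a cyano group at the position para to C8. The reaction as drawn is `C[Si:9](C)(C)[C:8](c1ccc(C#N)cc1)=[O:1]>>C[Si:9](C)(C)[O:1][C:8]c1ccc(C#N)cc1`. The step drawn here, read from left to right, is a 1,2-shift of silicon from carbon to oxygen in an acylsilane.

In the reactant, C8 has three neighbours: Si9, O1 and a ring carbon. It bears no hydrogen. O1 is bonded to C8 alone, through a double bond. Si9 has four neighbours, namely its three methyl groups and C8. The molecule is neutral and no atom carries a formal charge. The cyano group stands on the ring carbon opposite the one bonded to C8, so it is attached to none of the reacting atoms.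

The reacting atoms are Si9, C8 and O1, and three bonds among them change. Si9-C8 breaks. Si9-O1 forms. C8-O1 drops to a single bond. Silicon has four neighbours on both sides of the arrow, since it exchanges one partner for another. The three methyl groups stay on Si9 in the drawn structures, and the benzene ring stays on C8, with its cyano group in place.

The new bond in the product is Si9-O1. O1 now bears Si9 and C8, and C8 now bears O1 and the ring and nothing else. C8 has no formal charge and is drawn as a carbene carbon, and the product is a neutral siloxycarbene.

The geometries come from B3LYP-D3(BJ)/def2-SVP; the barriers, electronic energies in the gas phase, count from the reactant at its lowest located minimum. This step's barrier reads 33.9 kcal/mol at B3LYP/def2-SVP and 36.0 kcal/mol at B3LYP-D3(BJ)/def2-SVP, a move by +2.1 kcal/mol. In its class, 41 steps computed alike, the same change comes to +1.4 kcal/mol in the median and to between +0.5 kcal/mol and +2.1 kcal/mol in eight of ten: this step lies at the upper edge of that span. A next step of this class computed alike: its barrier at B3LYP/def2-SVP plus the class's median, give or take 0.9 kcal/mol, is what to expect at B3LYP-D3(BJ)/def2-SVP: it held in eight of ten or more of these steps. This step's own sum, 35.3 kcal/mol, misses its barrier at B3LYP-D3(BJ)/def2-SVP by 0.7 kcal/mol: within the allowance; without the median added the miss is 2.1 kcal/mol; this step is one of the 41 steps counted.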